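The ring of `O=c1o[cH:8][cH:1][cH:9][c:6]1Cl` carries a chlorine atom on C6, and C6 also stands next to the ring carbonyl carbon. At the other reacting position, C8 carries a hydrogen and is bonded to the ring oxygen. The partner `CN(C)C(=O)[C:4]#[CH:7]` has the dimethylamide group on C4 and a hydrogen on C7.

Which bonds change? The drawn reaction is `O=c1o[cH:8][cH:1][cH:9][c:6]1Cl.CN(C)C(=O)[C:4]#[CH:7]>>CN(C)C(=O)[C:4]1=[CH:7][C@@H:8]2OC(=O)[C@@:6]1(Cl)[CH:9]=[CH:1]2`. As drawn, from left to right, this step is a Diels-Alder reaction of a 2-pyrone with an alkyne. Two bonds form, C6-C4 and C8-C7. In the same step, C6-C9 and C1-C8 each drop to a single bond, C4-C7 drops from a triple to a double bond, and C9-C1 rises to a double bond.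

What number belongs to the words "the barrier" of this step? One saddle point stands between these structures, yet its height depends on the kind of energy and on the point from which it is counted. The convention comes first. What follows is electronic energy at ωB97M-V/def2-TZVP on geometries from B3LYP-D3(BJ)/def2-SVP in the gas phase wherever nothing else is named, with each barrier counted from the separated molecules. On this convention, the step has a 17.7 kcal/mol barrier in electronic energy above the separated molecules at ωB97M-V/def2-TZVP//B3LYP-D3(BJ)/def2-SVP in the gas phase.

What happens when zero-point energy enters? The same saddle point then carries an 18.5 kcal/mol barrier in electronic energy with zero-point energy above the separated molecules at ωB97M-V/def2-TZVP//B3LYP-D3(BJ)/def2-SVP in the gas phase.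

And what of the enthalpy? The enthalpy of activation is the enthalpy difference between the transition state and the starting point, with zero-point energy, thermal energy and the pressure-volume term included beside the electronic energy. For this step the calculation arrives at an 18.0 kcal/mol barrier in enthalpy above the separated molecules at ωB97M-V/def2-TZVP//B3LYP-D3(BJ)/def2-SVP in the gas phase.

Where does free energy place the saddle point? Here the step has a 32.2 kcal/mol barrier in free energy (harmonic, 1 atm) above the separated molecules at ωB97M-V/def2-TZVP//B3LYP-D3(BJ)/def2-SVP in the gas phase.

Does the treatment of low modes matter? With those modes handled differently, the step has a 32.9 kcal/mol barrier in free energy (low modes after Grimme, 1 atm) above the separated molecules at ωB97M-V/def2-TZVP//B3LYP-D3(BJ)/def2-SVP in the gas phase.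

What does the standard state do? For the harmonic treatment, the value becomes a 30.3 kcal/mol barrier in free energy (harmonic, 1 M) above the separated molecules at ωB97M-V/def2-TZVP//B3LYP-D3(BJ)/def2-SVP in the gas phase. For the treatment of low modes, the value becomes a 31.0 kcal/mol barrier in free energy (low modes after Grimme, 1 M) above the separated molecules at ωB97M-V/def2-TZVP//B3LYP-D3(BJ)/def2-SVP in the gas phase.

What changes when the count starts elsewhere? The two partners also form a complex, and this minimum at the reactant end of the path is a second zero. From there, the step has a 26.5 kcal/mol barrier in electronic energy above the complex of the two partners at ωB97M-V/def2-TZVP//B3LYP-D3(BJ)/def2-SVP in the gas phase. In free energy, the same zero gives a 29.4 kcal/mol barrier in free energy (harmonic, 1 atm) above the complex of the two partners at ωB97M-V/def2-TZVP//B3LYP-D3(BJ)/def2-SVP in the gas phase.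

Where does the step lead? It ends at `CN(C)C(=O)[C:4]1=[CH:7][C@H:8]2[CH:1]=[CH:9][C@:6]1(Cl)C(=O)O2`, with chlorine still on C6 and the dimethylamide group still on C4. The step has a -31.1 kcal/mol reaction energy in electronic energy between the minima at the two ends of the path at ωB97M-V/def2-TZVP//B3LYP-D3(BJ)/def2-SVP in the gas phase. The path shows a -25.7 kcal/mol reaction energy in electronic energy between the minima at the two ends of the path at B3LYP-D3(BJ)/def2-SVP in the gas phase.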